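`C/[N:7]=[N+:1](\C)[N-:3]C1CC1.C1[CH:6]=[CH:8]1>>C[N:7]1[N:1](C)[N:3](C2CC2)[C@H:8]2C[C@@H:6]12`

`C/[N:7]=[N+:1](\C)[N-:3]C.C1[CH:6]=[CH:8]1>>C[N:7]1[N:1](C)[N:3](C)[C@H:8]2C[C@@H:6]12`

Read from left to right, both reactions drawn here are of one class: each is a 1,3-dipolar cycloaddition of an azimine to an alkene.

The alkene is the same molecule in the cyclopropyl member and the methyl member: cyclopropene, a three-membered carbon ring in which the methylene carbon is bonded to C6 and C8, and C6 and C8 are joined by a double bond. The azimine chain N7-N1-N3 also recurs in both. N7 bears a methyl group and is double-bonded to N1; N1 bears another methyl group and the formal positive charge; N3, single-bonded to N1, bears the formal negative charge. N7-C6 forms and N3-C8 forms, and these two new bonds close a five-membered ring. No bond breaks as drawn. N7-N1 drops to a single bond, and C6-C8 drops to a single bond. The one group that differs stands on N3: a cyclopropyl group in the cyclopropyl member, a methyl group in the methyl member. It is attached directly to an atom that gains a bond. Each product is an uncharged bicycle: a ring of N7, N1, N3, C8 and C6 is fused at C6 and C8 to the three-membered ring of the cyclopropene. Each of the three nitrogens in it bears one substituent.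

Gaps of 1.0 kcal/mol or less are left uncalled; both levels use one set of geometries, optimised at B3LYP-D3(BJ)/def2-SVP; all barriers here are electronic energies in the gas phase; a barrier means, for both members, the height above the separated molecules. At B3LYP/def2-SVP the calculation gives 13.7 kcal/mol for the cyclopropyl member and 16.2 kcal/mol for the methyl member; the cyclopropyl member's is the lower by 2.5 kcal/mol. At B3LYP-D3(BJ)/def2-SVP one finds a barrier of 5.2 kcal/mol for the cyclopropyl member and of 8.3 kcal/mol for the methyl member: the two lie 3.1 kcal/mol apart, and the cyclopropyl member has the lower barrier. From B3LYP/def2-SVP to B3LYP-D3(BJ)/def2-SVP the cyclopropyl member's barrier moves by -8.5 kcal/mol and the methyl member's by -7.9 kcal/mol; with its sign, as the methyl member's barrier less the cyclopropyl member's, the gap reads +2.5 kcal/mol and then +3.1 kcal/mol: a move of 0.6 kcal/mol. Among 133 counted pairs that 124 reactions of the class form, 10.1 kcal/mol is the median size of a barrier's move and 0.5 kcal/mol that of a gap's; eight of ten gaps move by 0.9 kcal/mol or less; the order that is called at B3LYP/def2-SVP, in 68 pairs, stands at B3LYP-D3(BJ)/def2-SVP in 58, is turned round in none and is too close to call in 10; the class's count takes in this pair too. Should a further pair of this class come up, carry the gap over from B3LYP/def2-SVP to B3LYP-D3(BJ)/def2-SVP unchanged and allow 0.9 kcal/mol, which covers eight cases of ten; the barriers themselves move at least twice as far: 10.1 kcal/mol in the median against 0.5 kcal/mol; none of these numbers says how accurate either level is. Worked on this pair: a move of 0.6 kcal/mol, within the allowance of 0.9 kcal/mol; the order of the two holds, with the cyclopropyl member the lower at B3LYP/def2-SVP as at B3LYP-D3(BJ)/def2-SVP.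

How often such an estimate holds was counted on some computed cases of the class; for further cases it may hold less often.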